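`C/[N:3]=[N+:2](\C)[N-:1]C(=O)C(F)(F)F.Br[C:6]#[CH:8]>>C[N:3]1[N:2](C)[N:1](C(=O)C(F)(F)F)[C:6](Br)=[CH:8]1`

`C/[N:3]=[N+:2](\C)[N-:1]c1cccc(F)c1.Br[C:6]#[CH:8]>>C[N:3]1[N:2](C)[N:1](c2cccc(F)c2)[C:6](Br)=[CH:8]1`

The two reactions drawn here belong to one class: read from left to right, each is a 1,3-dipolar cycloaddition of an azimine to an alkyne.

The single change between the two structures is the group on N1: the trifluoroacetyl member has a trifluoroacetyl group there, joined through its carbonyl carbon, and the 3-fluorophenyl member has a 3-fluorophenyl ring, joined through a ring carbon. Everything else is common to both. The azimine is an open chain of three nitrogens, N3, N2 and N1. N3 bears a methyl group and is double-bonded to N2; N2 bears a second methyl group and a formal positive charge; N1 bears the formal negative charge. The alkyne is a triple bond between C6, which bears bromine, and C8, which bears hydrogen. In both reactions two bonds form, N3-C8 and N1-C6, and no bond breaks as drawn. N3-N2 drops to a single bond, and C8-C6 is drawn as a double bond in the product. The varied group sits directly on a reacting atom: N1 is one end of the new bond N1-C6, and it keeps the group in the product. Each product is a neutral ring of five atoms, in the order N1, N2, N3, C8, C6. It carries methyl groups on N2 and N3, bromine on C6, hydrogen on C8, and on N1 the group of its member: trifluoroacetyl in one product, 3-fluorophenyl in the other.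

Each structure is the one optimised at B3LYP-D3(BJ)/def2-SVP, whatever the level of its energy; two barriers that lie 1.0 kcal/mol or less apart count as too close to call; every barrier below is an electronic energy in the gas phase; the two barriers have one kind of zero: the separated molecules. At B3LYP-D3(BJ)/def2-SVP one finds a barrier of 7.8 kcal/mol for the trifluoroacetyl member and of 11.0 kcal/mol for the 3-fluorophenyl member; the gap is 3.2 kcal/mol, and the lower barrier is the trifluoroacetyl member's. At B3LYP-D3(BJ)/def2-TZVP the barrier is 12.8 kcal/mol for the trifluoroacetyl member and 14.6 kcal/mol for the 3-fluorophenyl member: the two lie 1.8 kcal/mol apart, and the trifluoroacetyl member has the lower barrier. Between B3LYP-D3(BJ)/def2-SVP and B3LYP-D3(BJ)/def2-TZVP the two barriers move by +5.0 kcal/mol (the trifluoroacetyl member) and +3.6 kcal/mol (the 3-fluorophenyl member); the 3-fluorophenyl member's barrier less the trifluoroacetyl member's makes a gap of +3.2 kcal/mol before the change and of +1.8 kcal/mol after, a move of 1.4 kcal/mol. With 532 pairs of 359 reactions of this class counted, a barrier's move has a median size of 5.1 kcal/mol, a gap's move one of 0.6 kcal/mol, and eight of ten gaps move by no more than 1.4 kcal/mol; the order that is called at B3LYP-D3(BJ)/def2-SVP, in 355 pairs, stands at B3LYP-D3(BJ)/def2-TZVP in 311, is turned round in none and is too close to call in 44; the count holds this pair too. If a further pair of this class is in question, the gap at B3LYP-D3(BJ)/def2-SVP stands for the gap at B3LYP-D3(BJ)/def2-TZVP, give or take 1.4 kcal/mol in eight cases of ten; the barriers themselves move at least twice as far: 5.1 kcal/mol in the median against 0.6 kcal/mol; none of these numbers says how accurate either level is. Worked on this pair: a move of 1.4 kcal/mol, within the 1.4 kcal/mol that eight of ten keep; the pair's order holds: the trifluoroacetyl member has the lower barrier at B3LYP-D3(BJ)/def2-SVP and at B3LYP-D3(BJ)/def2-TZVP.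

How often such an estimate holds was counted on some computed cases of the class; for further cases it may hold less often.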